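The forecaster could see the structures and the bonds that change, but it could see no number of the calculation. We put the step on the board: `C1(C(=Cc2cc([c:5]([O-:7])c(c2)OC)Cl)C(OC(c2ccccc2)O1)=O)=O.[CH3:9][Br:8]>>C1(=Cc2cc(Cl)[c:5](c(OC)c2)[O:7][CH3:9])C(OC(c2ccccc2)OC1=O)=O.[Br-:8]`. In the substrate O7 carries the formal negative charge and is bonded to the ring carbon C5. In the bromomethane C9 is bonded to Br8. Across the arrow O7-C9 forms and C9-Br8 breaks, and Br8 stands alone as bromide. The drawing shows a substitution of halide by an aryloxide.

Let us go slowly through the forecaster's reasoning. The forecaster pictured a backside attack of O7 on C9. It reasoned that this anion would be far from strong. It argued that the charge on O7 would spread through the ring into the benzylidene unit with its two carbonyl groups. It thought that the chlorine would withdraw further charge. It reasoned that O7 would have to give up part of that spread in order to bond. The forecaster concluded that the transition state would lie above the separated molecules in electronic energy. It expected the joining of two molecules into one to cost more free energy through lost entropy. It concluded with one figure for the free energy barrier. The forecaster expected a small driving force from such a stabilized anion. It expected C9-Br8 to be stretched at the saddle point. It expected O7-C9 to stay well longer there than in the product.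

Now we turn to the calculation. Behind energies and geometries stands a neural network potential, OrbMol v2. The measure is gas-phase free energy (298 K, 1 atm, Grimme's treatment of low modes), from the separate molecules, unless noted. How high is the climb? The step carries a 25.8 kcal/mol barrier. The blind guess of 18.0 kcal/mol for the barrier came out 7.8 kcal/mol too low. A single starting conformer lies behind the barrier.

We go on to the bonds themselves. The charges and the Wiberg bond orders were computed with GFN2-xTB. How far have the bonds changed at the transition state? We read an O7-C9 bond order of 0.43 at the saddle and a C9-Br8 bond order of 0.46. Beside them stands a C5-O7 bond order of 1.39. On charge, the substrate has given up charge at the saddle point, and the bromomethane has taken up charge at the transition state.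

Now the lengths on the board, the forming bond to begin with. The product has an O7-C9 length of 1.45 Å at the path's product end. The transition state has an O7-C9 separation of 1.88 Å at the transition state. The forecast of 1.97 Å for O7-C9 ended up 0.09 Å too long.

Then comes the other bond. The bromomethane has C9-Br8 measuring 1.96 Å at the start of the path. The transition state shows C9-Br8 of length 2.51 Å in the transition state. The guess of 2.36 Å for C9-Br8 ended up 0.15 Å too short. The potential was fitted to ωB97M-V/def2-TZVPD.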